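In the step `O=[C:6]1[CH:7]=[CH:9][C:1]1(O)O>>O=[C:6]=[CH:7][CH:9]=[C:1](O)O`, two hydroxyl groups sit on C1 and a carbonyl oxygen sits on C6, and these two carbons are directly bonded to each other. By its class are meant the steps of two public data sets, computed anew, that share its pattern of bonds formed, broken and changed in order between the same elements. The reactant is a cyclobutenone bearing a geminal diol: its ring consists of four carbons, linked through C1-C6, C6-C7, C7-C9 and C1-C9. C7 and C9 each carry one hydrogen and share the ring's carbon-carbon double bond, which lies between the carbonyl carbon C6 and the diol carbon C1. C1 has four single bonds, two to the hydroxyl oxygens and one each to C6 and C9. C6 carries no hydrogen. The molecule holds no further substituent, and all three of its oxygens stand on these two ring carbons. Between the two structures, one bond breaks and none forms: C1-C6 breaks, and the ring is lost. Three bonds of the carbon skeleton change in order. C1-C9 rises to a double bond, C7-C9 drops to a single bond, and C6-C7 rises to a double bond. No hydrogen changes its position, and both hydroxyl groups stay on C1. At the saddle point, the reacting atoms C1, C6, C7 and C9 form a ring of four atoms. The product is an open-chain vinylketene: C6 is now a ketene carbon, double-bonded to its oxygen and to C7, while C1 bears its two hydroxyl groups at the end of a new carbon-carbon double bond to C9.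

Gas phase, electronic energies, barriers from the minimum at the reactant end of the path; the geometries come from B3LYP-D3(BJ)/def2-SVP. 32.2 kcal/mol at M06-2X/def2-TZVP, 33.1 kcal/mol at ωB97M-V/def2-TZVP: this step's barrier moves by +0.9 kcal/mol between the two. For that change the class's median is +0.7 kcal/mol over 40 steps computed alike; eight of ten lie between 0.0 kcal/mol and +1.0 kcal/mol; this step lies inside that span. The barrier at M06-2X/def2-TZVP with the class's median added came within 0.7 kcal/mol of the barrier at ωB97M-V/def2-TZVP in eight of ten or more of these steps: allow for as much on a next step of the class. For this step too the sum came within the allowance: 32.9 kcal/mol, 0.2 kcal/mol from its barrier at ωB97M-V/def2-TZVP; with nothing added the two barriers lie 0.9 kcal/mol apart; this step is one of the 40 steps counted.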